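`[H]/N=C(/C)[N:8]=[C:7]=C.[CH4:9]`

Ring of four reacting atoms at the saddle point, C7, N8, H9 and C9, and this is the reaction it belongs to: `[H]/N=C(/C)[N:8]=[C:7]=C.[CH4:9]>>[H]/N=C(/C)[NH:8][C:7](=C)[CH3:9]`.

A carbon-carbon bond forms, a hydrogen-nitrogen bond forms, a carbon-hydrogen bond breaks and a carbon-nitrogen double bond becomes a single bond: this step and the other members of its class, steps that start from two molecules, taken from a public data set and computed anew, share this pattern of bonds. The sorting looks at the changing bonds and at which of them share an atom, at nothing beyond in the molecules; the members hold up to 10 non-hydrogen atoms.

Start with the partners. One is `[H]/N=C(/C)[N:8]=[C:7]=C`, an open chain with no formal charge. Its central carbon bears a methyl group, an imine nitrogen carrying one hydrogen, and N8. N8 has two neighbours, that central carbon and C7, and its bond to C7 is drawn double. C7 has a second double bond, to a methylene end, which puts two double bonds in a row at C7, and C7 carries no hydrogen of its own. The other partner is methane, `[CH4:9]`: C9 with four hydrogens, one of them H9. Note which ends pair up: the carbon of methane goes with C7, its hydrogen H9 with N8. Now the changes. C9-H9 breaks and N8-C7 drops to a single bond. In the product `[H]/N=C(/C)[NH:8][C:7](=C)[CH3:9]`, N8-H9 is a new bond and gives N8 three neighbours; C9-C7 is a new bond and gives C7 a methyl group beside its methylene end.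

In this class two molecules meet at the saddle point; level, geometries and harmonic frequencies: B3LYP-D3(BJ)/def2-SVP; ideal gases, 298.15 K, 1 atm each; barriers count from the separated molecules. Three terms lead from the electronic barrier to the free energy of activation: zero-point energy, thermal enthalpy, and minus the temperature times the entropy, each as a change. The electronic barrier of this step, 74.5 kcal/mol, becomes 83.2 kcal/mol in free energy: the correction amounts to +8.7 kcal/mol. At the saddle point the two partners travel and tumble as one body; the free motion that is lost shows in the entropy term, +10.9 kcal/mol by itself. Over 75 counted steps of the class: a median correction of +9.0 kcal/mol, +7.4 kcal/mol to +11.2 kcal/mol for four in five; this step's correction lies inside that range. For a further step of the class: its electronic barrier plus 9.0 kcal/mol, margin 2.2 kcal/mol: enough in at least four of five counted steps. On this step the rule predicts 83.5 kcal/mol, the calculation finds 83.2 kcal/mol, 0.3 kcal/mol away, inside the margin.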